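`[CH3:6][OH:3].COC[C:4](c1ccccc1Cl)=[O:8]`

The bonds to make are H6-C4 and H3-O8, and the bonds to break are H6-C6 and O3-H3, in the reaction `[CH3:6][OH:3].COC[C:4](c1ccccc1Cl)=[O:8]>>[CH2:6]=[O:3].COC[C@@H:4](c1ccccc1Cl)[OH:8]`.

As drawn, from left to right, this step is an uncatalysed transfer of two hydrogens from an alcohol to a carbonyl group.

What are the two molecules? The one on the left, `[CH3:6][OH:3]`, is methanol, the alcohol of the step, with one carbon, C6, and one oxygen, O3. The other, `COC[C:4](=[O:8])c1ccccc1Cl`, is a ketone whose carbonyl group joins C4 to O8.

What sits at the reacting atoms? C6 carries H6, O3 and two further hydrogens that stay where they are. O3 carries H3 besides its bond to C6. C4 carries O8 and two carbon groups: a methoxymethyl group, attached through its methylene carbon, and a benzene ring with a chlorine on the ring carbon next to the point of attachment. O8 is bonded to C4 alone and bears no hydrogen.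

Which atoms exchange which hydrogen? H6 passes from carbon to carbon, from C6 to C4. H3 passes from oxygen to oxygen, from O3 to O8.

What happens to the two carbon-oxygen bonds? C6-O3 rises to a double bond, and C4-O8 drops to a single bond. Neither of them breaks, and the step makes and breaks bonds to hydrogen alone.

What comes out? One product is formaldehyde, `[CH2:6]=[O:3]`, in which C6 keeps its two further hydrogens. The other is the secondary alcohol `COC[C@H:4]([OH:8])c1ccccc1Cl`. Its O8 is now a hydroxyl oxygen, and its C4 now bears four different groups and is a stereocentre, drawn with a single configuration.

Geometries from B3LYP-D3(BJ)/def2-SVP; on them electronic energies in the gas phase, barriers from the separated molecules.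

Between B3LYP-D3(BJ)/def2-SVP and ωB97M-V/def2-TZVP this step's barrier moves by +9.0 kcal/mol: from 22.4 kcal/mol to 31.4 kcal/mol. The 51 steps of its class computed alike show +9.0 kcal/mol in the median for that change, eight of ten between +8.6 kcal/mol and +10.0 kcal/mol: this step lies inside that span. For a next step of this class computed alike: add the class's median to the barrier at B3LYP-D3(BJ)/def2-SVP and allow for 1.0 kcal/mol: in eight of ten or more of these steps the sum lay that near the barrier at ωB97M-V/def2-TZVP. For this step too the sum came within the allowance: 31.4 kcal/mol, 0.0 kcal/mol from its barrier at ωB97M-V/def2-TZVP; without the median added the miss is 9.0 kcal/mol; this step is one of the 51 steps counted.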